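On seeing `[CH3:6][N:4](C#N)[CH2:1][O:8]N` next to its two fragments `[CH3:6][O:8]N` and `[CH2:1]=[N:4]C#N`, the forecaster pictured a methyl group hopping from nitrogen to oxygen inside a small ring. As drawn, the methyl carbon C6 sits on N4, N4 also carries the cyano group and the methylene carbon C1, and C1 is joined to O8. To reach the products, C6-N4 breaks, C6-O8 forms and O8-C1 breaks. The reacting atoms N4, C1, O8 and C6 make a ring of four atoms.

The forecaster reasoned that a carbon migrating with its bonding pair across so small a ring would find no helpful orbital match, and it expected the shift to be intrinsically costly. It thought the cyano group would help somewhat, since the emerging imine would be conjugated with it. The forecaster judged that stabilisation in the products would offset some of the cost, and it still expected a very high barrier. For the geometry, the forecaster pictured the methyl carbon bridging N4 and O8 close to symmetrically, with C6-N4 expected to be stretched to a long partial bond. It expected the cleavage of O8-C1 to run in concert and to trail slightly, since the double bond from C1 to N4 would form as that bond cleaves; that bond too should then be clearly stretched. With bond making and bond breaking thought to be about equally advanced, the forecaster concluded that the transition state would be central.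

Now to the optimised structures, taking the methyl group's old bond as the starting question. The molecule begins with C6-N4 at 1.47 Å at the reactant end of the path, and the saddle point has C6-N4 at 2.29 Å at the transition state. The forecast of 2.05 Å for C6-N4 was 0.24 Å too short. The new contact of the methyl carbon stands as C6-O8 at 2.03 Å. For the bond from oxygen to the methylene carbon, the calculation finds O8-C1 at 1.42 Å at the reactant end of the path and then O8-C1 at 1.50 Å at the transition state. On this distance, the forecast of 1.90 Å for O8-C1 was 0.40 Å too long.

How far has each bond come? A word on terms: by bond order is meant the Wiberg bond order in the IAO basis, by charge the IAO charge, at B3LYP-D3(BJ)/def2-SVP. In those terms, C6-N4 has covered 61% of the way to its product bond order at the transition state, while C6-O8 has covered 38% of the way to its product bond order. For the third bond, O8-C1 has covered 17% of the way to its product bond order. Across the set, the three forming and breaking bonds have made 39% of their change in bond order on average. As to where the saddle point lies on the path: the blind forecast that the transition state would be central does not hold: the transition state is early.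

That leaves the price of the climb. For the energies, barriers are counted from the minimum at the reactant end of the path; unless something else is named they are given in electronic energy, in the gas phase, at ωB97M-V/def2-TZVP//B3LYP-D3(BJ)/def2-SVP. The fragmentation itself has a reaction energy in electronic energy between the minima at the two ends of the path at ωB97M-V/def2-TZVP//B3LYP-D3(BJ)/def2-SVP in the gas phase that comes to 17.3 kcal/mol. The methyl shift faces a 76.5 kcal/mol barrier in electronic energy above the minimum at the reactant end of the path at ωB97M-V/def2-TZVP//B3LYP-D3(BJ)/def2-SVP in the gas phase. The blind forecast of 57.0 kcal/mol for the barrier in electronic energy above the minimum at the reactant end of the path at ωB97M-V/def2-TZVP//B3LYP-D3(BJ)/def2-SVP in the gas phase was 19.5 kcal/mol too low.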